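Which groups sit on the reacting atoms can be read off the reaction as drawn: `COC(=O)[C@@]1(Br)C[C@@H:6]2[C:1](=O)[O:7][C@H:5]1[CH:2]=[CH:9]2>>O=[C:1]=[O:7].COC(=O)[C@@]1(Br)C[CH:6]=[CH:9][CH:2]=[CH:5]1`. The step drawn here, read from left to right, is a retro-Diels-Alder loss of carbon dioxide from the bicyclic adduct of a 2-pyrone and an alkene.

What does the bicyclic adduct hold? It is a carbon ring of six members, spanned by a bridge of two atoms that is a ring ester.

What sits at the two bridgeheads? C5 bears O7 and one hydrogen, and one of its ring neighbours is the quaternary carbon that carries bromine and the methyl ester group. C6 bears C1, the carbonyl carbon of the bridge, and one hydrogen, and one of its ring neighbours is a methylene group. C2 and C9 join the bridgeheads through the double bond of the ring.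

Which bonds break? There are two, C6-C1 and C5-O7, and they are the links of the bridge to the ring. C1 and O7 leave as carbon dioxide, `O=[C:1]=[O:7]`, in which O7-C1 rises to a double bond.

What is new in the other product? In `COC(=O)[C@]1(Br)[CH:5]=[CH:2][CH:9]=[CH:6]C1`, C6-C9 and C2-C5 rise to double bonds and C9-C2 drops to a single bond. C5 and C6 are now alkene carbons, each with one hydrogen.

Both barriers are electronic energies in the gas phase, counted from the reactant at its lowest located minimum, on geometries from B3LYP-D3(BJ)/def2-SVP. -0.4 kcal/mol: by so much this step's barrier moves from M06-2X/def2-TZVP, 42.2 kcal/mol, to ωB97M-V/def2-TZVP, 41.8 kcal/mol. The class's own record, 244 steps computed alike: a median move of -0.5 kcal/mol, eight of ten from -0.7 kcal/mol to -0.2 kcal/mol: this step lies inside that span. The barrier at ωB97M-V/def2-TZVP of a next step computed alike is estimated by its barrier at M06-2X/def2-TZVP with the class's median added, give or take 0.3 kcal/mol: of the steps counted, eight of ten or more bear that out. If nothing is added, this step's barrier at M06-2X/def2-TZVP is 0.4 kcal/mol off the one at ωB97M-V/def2-TZVP; the sum with the median, 41.7 kcal/mol, is 0.1 kcal/mol off, within the allowance. None of the 244 steps counted is this step.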